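Student: How close can a forecast made from the structures alone come to the barrier and the bond lengths of this step?

Tutor: Begin with what the forecaster could see, and what it could not. It had the structures, the bonds that change, the level, the medium and the question; it had no number of the calculation. Here is the step as drawn: `C1C[C:9](=[CH2:3])[C:5]1=[CH2:4].CC(=O)OC[CH:2]=[O:1]>>CC(=O)OC[C@H:2]1[CH2:4][C:5]2=[C:9](CC2)[CH2:3][O:1]1`. As drawn, from left to right, this step is a hetero-Diels-Alder reaction of a diene with a heterodienophile. Partner A is `[CH2:4]=[C:5]1CC[C:9]1=[CH2:3]`, which bears C3, C4, C5 and C9, and partner B is `CC(=O)OC[CH:2]=[O:1]`, which bears O1 and C2.

Read the drawing with me. C3 and C4 are the two methylene ends of partner A, and they stand on C9 and C5, neighbours in a four-membered ring. C2 is the aldehyde carbon of partner B, O1 is its oxygen, and an acetoxymethyl chain stands on C2. Two bonds form: C4-C2 and C3-O1. C5-C9 rises to a double bond, while C4-C5, C9-C3 and C2-O1 each drop to a single bond. The product holds a new six-membered ring with O1 in it, fused to the four-membered ring.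

From the structures alone, the forecaster reasoned that the ring would hold the diene ready and that no conformational price would be paid. It reasoned that the ester group on the neighbouring carbon would make C2 more electrophilic. The forecaster assumed that the aldehyde would still react as a normal-demand partner without a Lewis acid. The forecaster inferred a figure for the barrier from these points. The forecaster reasoned that the polarisation of the carbonyl group would bring C4 and C2 closer than C3 and O1. It guessed one distance for each bond, with the carbon-oxygen distance clearly the longer. The forecaster concluded that such lengths and a moderately exothermic ring formation would place the transition state centrally on the path.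

Now the climb itself. Unless something else is named, an energy here is an electronic energy at ωB97M-V/def2-TZVP on geometries from B3LYP-D3(BJ)/def2-SVP in the gas phase and a barrier is counted from the separated molecules. On the geometries optimised at B3LYP-D3(BJ)/def2-SVP, the saddle point's and those of the minima on both sides, the barrier in electronic energy above the separated molecules in the gas phase comes to 19.1 kcal/mol at B3LYP-D3(BJ)/def2-SVP, 25.6 kcal/mol at B3LYP/6-31G(d), 18.0 kcal/mol at B3LYP-D3(BJ)/6-31G(d), 17.1 kcal/mol at PBE0-D3(BJ)/def2-SVP and 25.1 kcal/mol at ωB97M-V/def2-TZVP. The blind forecast of 26.0 kcal/mol for the barrier in electronic energy above the separated molecules at ωB97M-V/def2-TZVP//B3LYP-D3(BJ)/def2-SVP in the gas phase was 0.9 kcal/mol too high, which counts as a hit.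

For the whole step, the calculation has a -24.2 kcal/mol reaction energy at ωB97M-V/def2-TZVP//B3LYP-D3(BJ)/def2-SVP in the gas phase, in electronic energy, between the separate, relaxed molecules of the two sides. What does the climb cost each partner? The electronic distortion energy of partner B at B3LYP-D3(BJ)/def2-SVP in the gas phase, 18.8 kcal/mol, is smaller than that of partner A, 26.1 kcal/mol. Set against these costs stands an electronic interaction energy of -25.7 kcal/mol between the two distorted partners at the transition state at B3LYP-D3(BJ)/def2-SVP in the gas phase.

The calculation locates a saddle point with a single imaginary frequency of 517i cm-1. Its reacting atoms form a ring of six atoms, and its shape is exo. Along the path the bonds change in one stage. Looking at the motion of the saddle point, C4-C2 makes up 59% of the stretching of the two forming bonds in the imaginary mode, and C3-O1 makes up 41% of the stretching of the two forming bonds in the imaginary mode.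

For the carbon-carbon bond, the optimised geometries show C4-C2 measuring 1.55 Å at the product end of the path and C4-C2 measuring 2.04 Å at the transition state. The forecast of 2.05 Å for C4-C2 was 0.01 Å too long, which counts as a hit. Turning to the carbon-oxygen bond, the structures have C3-O1 measuring 1.42 Å at the product end of the path and C3-O1 measuring 2.02 Å at the transition state. The forecast of 2.30 Å for C3-O1 was 0.28 Å too long.

Bond orders are Wiberg bond orders in the IAO basis and charges are IAO charges, at B3LYP-D3(BJ)/def2-SVP. How much charge has moved at the saddle point? Partner A has given up 0.24 e of charge at the transition state, and partner B has taken up 0.24 e of charge at the transition state. And how far have the new bonds come? The bond order of C4-C2 at the transition state, 0.49, is larger than that of C3-O1, 0.37. C4-C2 has made 49% of its change in bond order at the transition state, and C3-O1 has made 38% of its change in bond order. The two forming bonds have made 44% of their change in bond order on average. The blind forecast that the transition state would be central holds: this is a central transition state.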